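Problem. Consider the fragmentation `[H]/N=[C:1](\C)[N:8](C)[CH3:2]>>C[N:8]=[CH2:2].[H]/N=[CH:1]\C`, in which one molecule gives two. How high is the barrier, and what are the lengths of C1-H2, C2-H2 and N8-C1 at the transition state? The convention of the answer comes next. The saddle point and the energies are the RGD1 data set's: electronic energies at B3LYP-D3/TZVP in the gas phase, each side as the set optimised it, each molecule on its own. The set assigned the saddle point to this reaction with a trained classifier and reports no path followed from it at a DFT level. Bond orders (Wiberg, IAO basis) and IAO charges are ours, at B3LYP-D3(BJ)/def2-SVP on the set's geometries.

Solution. What has to be known before any number is which bonds change. In the reactant, N8 carries two methyl groups and is bonded to C1, the carbon of the imine group; H2 sits on C2, one of those methyl carbons. In the products, the former H2 sits on C1, and N8 and C1 belong to different molecules. So C1-H2 forms, C2-H2 breaks and N8-C1 breaks, while C2-N8 rises to a double bond. Which atoms have to come together at the saddle point? C1, N8, C2 and H2: the reacting atoms form a ring of four atoms.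

Where does the hydrogen stand between its two carbons, and how long is the bond that holds the two fragments? The optimised saddle point shows C1-H2 at 1.38 Å and C2-H2 at 1.39 Å and N8-C1 at 1.98 Å at the transition state. For the two bonds to hydrogen, C1-H2 at the transition state, 1.38 Å, and C2-H2, 1.39 Å, are about the same.

How far has each bond changed in this one picture? By the bond orders, C1-H2 stands at 47% of its change in bond order at the transition state, C2-H2 stands at 54% of its change in bond order, and N8-C1 stands at 59% of its change in bond order. What kind of transition state is that? In the calculation, this is a central transition state, with a synchronicity of 0.94 at the transition state.

How high does a four-membered arrangement of this kind lie? The calculation finds a barrier of 97.5 kcal/mol above the reactant. What do the two products cost against the reactant? The computed balance is a 26.8 kcal/mol reaction energy. And the way back? For it there is a reverse barrier above the separate products that comes to 70.7 kcal/mol.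

Answer: a barrier of 97.5 kcal/mol above the reactant at B3LYP-D3/TZVP; C1-H2 at 1.38 Å and C2-H2 at 1.39 Å and N8-C1 at 1.98 Å at the transition state.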